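Question: for the step `c1cc(-c2ccoc2)[c:5]([N:4]=[N+:8]=[N-:6])[n:7]c1>>c1cc(-c2ccoc2)[c:5]2[n:4][n:8][n:6][n:7]2c1`, how high is the barrier, and what does its number depend on?

The azide group sits on C5 of the six-membered ring, joined through N4, and its far end is N6. C5 stands directly beside the ring nitrogen N7. On its other side lies the ring carbon that carries a furan ring. The change as drawn is short: N6 bonds to N7, and N7-N6 is the new bond that closes a ring. The product has two fused rings, a five-membered one with four nitrogens and one carbon beside the six-membered one. As drawn, from left to right, this step is an azide-tetrazole ring closure.

The forecaster expected the azide chain to bend out of its linear arrangement on the way to the new ring. It reasoned that two nitrogens with lone pairs would have to approach against their repulsion. It expected the open form to give up the delocalization of its azide. The furan ring should help the attack by N7 only slightly. The forecaster thought that these costs would make up the barrier. For the reaction energy, the forecaster judged that the new bond and new ring of the product would nearly cancel the stabilised dipolar azide unit and the unperturbed pyridine ring. It expected the tetrazole to end below the azide with slight help from the furan ring.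

For the energies, the level is ωB97M-V/def2-TZVP//B3LYP-D3(BJ)/def2-SVP in the gas phase and the energies are given in electronic energy, unless something else is named; a barrier is counted from the reactant at its lowest located minimum. The calculation arrives at a barrier in electronic energy above the reactant at its lowest located minimum at ωB97M-V/def2-TZVP//B3LYP-D3(BJ)/def2-SVP in the gas phase that comes to 18.6 kcal/mol. The blind forecast of 22.0 kcal/mol for the barrier in electronic energy above the reactant at its lowest located minimum at ωB97M-V/def2-TZVP//B3LYP-D3(BJ)/def2-SVP in the gas phase lies 3.4 kcal/mol over the calculated value.

The count can also start at the end of the path itself, which gives a barrier in electronic energy above the minimum at the reactant end of the path at ωB97M-V/def2-TZVP//B3LYP-D3(BJ)/def2-SVP in the gas phase that comes to 18.6 kcal/mol.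

Next comes the level of theory, with the geometries left as they are. On the geometries optimised at B3LYP-D3(BJ)/def2-SVP, the saddle point's and those of the minima on both sides, the barrier in electronic energy above the reactant at its lowest located minimum in the gas phase comes to 18.4 kcal/mol at B3LYP-D3(BJ)/def2-SVP, 19.6 kcal/mol at M06-2X/6-31G(d), 21.9 kcal/mol at M06-2X/def2-TZVP and 18.6 kcal/mol at ωB97M-V/def2-TZVP. Two shifts set these values against the level of the geometries. In electronic energy in the gas phase, the change from B3LYP-D3(BJ)/def2-SVP to M06-2X/6-31G(d)//B3LYP-D3(BJ)/def2-SVP raises the barrier, counted from the reactant at its lowest located minimum, by 1.3 kcal/mol. In electronic energy in the gas phase, the change from B3LYP-D3(BJ)/def2-SVP to M06-2X/def2-TZVP//B3LYP-D3(BJ)/def2-SVP raises the barrier, counted from the reactant at its lowest located minimum, by 3.5 kcal/mol.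

Continuum media come last, two for each of two solvents. Going from the gas phase to a conductor-like polarizable continuum model of toluene at B3LYP-D3(BJ)/def2-SVP, in electronic energy, moves the barrier, counted from the reactant at its lowest located minimum, by 0.1 kcal/mol, which counts as about the same. Going from the gas phase to the SMD (solvation model based on density) continuum model of toluene at B3LYP-D3(BJ)/def2-SVP, in electronic energy, moves the barrier, counted from the reactant at its lowest located minimum, by 0.8 kcal/mol, which counts as about the same. Going from the gas phase to a conductor-like polarizable continuum model of acetonitrile at B3LYP-D3(BJ)/def2-SVP, in electronic energy, moves the barrier, counted from the reactant at its lowest located minimum, by 0.4 kcal/mol, which counts as about the same. Going from the gas phase to the SMD (solvation model based on density) continuum model of acetonitrile at B3LYP-D3(BJ)/def2-SVP, in electronic energy, lowers the barrier, counted from the reactant at its lowest located minimum, by 1.1 kcal/mol.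

That leaves the place where the step leads. The closure has a -7.7 kcal/mol reaction energy in electronic energy between the separate, relaxed molecules of the two sides at ωB97M-V/def2-TZVP//B3LYP-D3(BJ)/def2-SVP in the gas phase. Turning to the energy of the whole step, the blind forecast of -4.0 kcal/mol for the reaction energy in electronic energy between the separate, relaxed molecules of the two sides at ωB97M-V/def2-TZVP//B3LYP-D3(BJ)/def2-SVP in the gas phase lies 3.7 kcal/mol over the calculated value. The path has a -7.7 kcal/mol reaction energy in electronic energy between the minima at the two ends of the path at ωB97M-V/def2-TZVP//B3LYP-D3(BJ)/def2-SVP in the gas phase. The geometry's own level gives a -2.3 kcal/mol reaction energy in electronic energy between the minima at the two ends of the path at B3LYP-D3(BJ)/def2-SVP in the gas phase.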